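The acetyl member is drawn as `CC(=O)[N-:9]/[N+:5](C)=[N:3]/C.CO[C:2](C)=[CH2:7]>>CO[C@:2]1(C)[N:3](C)[N:5](C)[N:9](C(C)=O)[CH2:7]1`, and the trifluoroacetyl member as `C/[N:3]=[N+:5](\C)[N-:9]C(=O)C(F)(F)F.CO[C:2](C)=[CH2:7]>>CO[C@@:2]1(C)[N:3](C)[N:5](C)[N:9](C(=O)C(F)(F)F)[CH2:7]1`. One class holds both reactions shown: taken from left to right as drawn, either one is a 1,3-dipolar cycloaddition of an azimine to an alkene.

Both reactions start from the same alkene, `[CH2:7]=[C:2](C)OC`, and both use the same chain of three nitrogens. In the alkene, C2 carries a methoxy group and a methyl group, and C7 is the methylene end, joined to C2 by a double bond. In the chain, N3 carries a methyl group and is joined by a double bond to N5, which carries a methyl group and a formal positive charge. N9, at the other end, carries a formal negative charge and the group that varies. The left-hand side of each reaction therefore holds two molecules. The right-hand side holds a single molecule, a five-membered ring made of C2, N3, N5, N9 and C7. It has two new bonds: N3-C2 forms at one end of the chain, and N9-C7 forms at the other. No pair of atoms comes apart. N3-N5 drops to a single bond, C2-C7 drops to a single bond, and the formal charges on N5 and N9 are gone.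

The one change between the members is the group on N9: an acetyl group in the acetyl member, and in the trifluoroacetyl member a trifluoroacetyl group, with three fluorines in place of the three hydrogens of the acetyl methyl. On both sides that group sits directly on N9, an atom of the new N9-C7 bond. Its carbonyl carbon is bonded to N9, and the atoms that differ sit on the carbon beyond it.

Two reaction energies within 1.0 kcal/mol of each other are too close to call; otherwise the more negative one is named as the lower; one definition serves both members: right-hand side less left-hand side, taken between the separate, relaxed molecules of the two sides; structures are not part of the comparison: reactants and products are the gas-phase ones in both media; neither the kind of energy nor the level changes: each number is an electronic reaction energy at B3LYP-D3(BJ)/def2-SVP. The acetyl member has a reaction energy of -42.1 kcal/mol in the gas phase, the trifluoroacetyl member one of -38.6 kcal/mol; the difference comes to 3.5 kcal/mol, and the lower value belongs to the acetyl member. In a conductor-like polarizable continuum model of toluene the reaction energy of the acetyl member is -38.8 kcal/mol and that of the trifluoroacetyl member -35.5 kcal/mol: a difference of 3.3 kcal/mol, and the acetyl member lies lower. On paper, the trifluoroacetyl member's reaction forwards and the acetyl member's backwards add up to an exchange, whose energy is the trifluoroacetyl member's reaction energy less the acetyl member's. The shifts from the gas phase to the conductor-like model of toluene are +3.3 kcal/mol (the acetyl member) and +3.1 kcal/mol (the trifluoroacetyl member): the difference goes from +3.5 kcal/mol to +3.3 kcal/mol, a change of 0.2 kcal/mol. For 289 pairs from 214 reactions of the class, 0.5 kcal/mol is the median size of a difference's change, 3.3 kcal/mol that of a reaction energy's shift; in eight pairs out of ten the change is 0.9 kcal/mol or less; a lower member is named in the gas phase in 224 pairs; in the conductor-like model of toluene that member stays lower in 207, gives way in none, and the call is too close in 17; that count includes this pair. In the case of one more pair from this class, the difference in the gas phase is kept as the estimate in the conductor-like model of toluene, with 0.9 kcal/mol either way covering eight cases out of ten; the lower member stays the lower in 207 of 224 pairs that can be ranked; one reaction energy alone shifts by 3.3 kcal/mol in the median, at least double the 0.5 kcal/mol of a difference; the 0.9 kcal/mol reflects how the differences scatter, not how accurate the continuum model is. The rule, applied to this pair, misses by 0.2 kcal/mol, within the 0.9 kcal/mol allowed; and the acetyl member keeps the lower reaction energy from the gas phase to the conductor-like model of toluene.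

How often such an estimate holds was counted on some computed cases of the class; for further cases it may hold less often.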